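The question is which bonds change in the reaction `COC(=O)C[C:3]1=[C:8](Cl)[CH2:4][O:2][C:5](=O)[CH2:9]1>>COC(=O)C[C:3]([C:8](Cl)=[CH2:4])=[CH2:9].O=[C:5]=[O:2]`, and how high its barrier is.

Begin with the groups on the ring. C8 bears the chlorine atom and shares the ring double bond with C3. C3 bears the side chain, a methylene group carrying a methyl ester group. Next to C8 stands C4, a ring methylene group bonded to the ring oxygen O2. Next to C3 stands C9, a second ring methylene group, bonded to the carbonyl carbon C5. C5 carries its carbonyl oxygen and is bonded to O2, so the ring is a cyclic ester. Read around, the ring runs C3, C8, C4, O2, C5, C9 and back to C3: six atoms, five carbons and one oxygen.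

C5 with its two oxygens already holds the atoms of carbon dioxide, `O=[C:5]=[O:2]`. Two single bonds tie this unit to the rest of the ring, and the reaction cuts both: C9-C5 breaks, and C4-O2 breaks in the same step. O2-C5 rises to a double bond, which gives C5 two double bonds to oxygen. The four carbons left behind form an open chain, C9, C3, C8, C4. C9-C3 rises to a double bond, C8-C4 rises to a double bond, and C3-C8 drops to a single bond. Each of the six ring bonds thus changes. The chlorine atom stays on C8 and the side chain stays on C3, and no bond of either group stands among those that change. The product is the diene `[CH2:4]=[C:8](Cl)[C:3](=[CH2:9])CC(=O)OC`, with C9 and C4 as its two methylene ends and the two substituents on its inner carbons.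

How high is the barrier of this change?

Energies are electronic, at B3LYP-D3(BJ)/def2-SVP; the barrier is counted from the minimum at the reactant end of the path; each number in a solvent rests on single points at the gas-phase geometries and is set against the gas phase; 0.5 kcal/mol or less counts as about the same.

The calculation finds for this step a barrier of 40.1 kcal/mol in the gas phase.

Acetonitrile lowers the barrier by 2.0 kcal/mol in the conductor-like model and lowers it by 1.7 kcal/mol in SMD.

Toluene lowers the barrier by 1.0 kcal/mol in the conductor-like model and lowers it by 0.6 kcal/mol in SMD.

Acetonitrile leaves the barrier 1.0 kcal/mol below where toluene leaves it, both in the conductor-like model.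

By charge is meant the IAO charge.

The labelled atoms are the six ring atoms as drawn, C3, C8, C4, O2, C5 and C9, and at them C9-C5 and C4-O2 break, C9-C3, C8-C4 and O2-C5 rise to double bonds, and C3-C8 drops to a single bond.

At the transition state the labelled atoms bear 0.29 e more charge, signs aside, than at the reactant end of the path.

Of every 100 steps computed alike whose labelled atoms bear over 0.10 e more charge, signs aside, at the transition state, acetonitrile in the conductor-like model lowers the barrier in 71, leaves it about the same in 20 and raises it in 9: this step is one of the 71 with the lower barrier; in SMD acetonitrile lowers this step's barrier.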